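In the six-membered ring of the reactant, `C[C:3]1=[C:1](c2ccc(C(F)(F)F)cc2)[CH2:6][O:4][S@@:9](=O)[CH2:7]1`, C3 carries a methyl group and C1 carries an aryl ring that bears a trifluoromethyl group. These two carbons share the ring's double bond. C1 is joined to the methylene carbon C6, which is bonded to the ring oxygen O4, and C3 is joined to the methylene carbon C7, which is bonded to S9. S9 also bears an oxygen outside the ring. The step as drawn is `C[C:3]1=[C:1](c2ccc(C(F)(F)F)cc2)[CH2:6][O:4][S@@:9](=O)[CH2:7]1>>C[C:3]([C:1](c1ccc(C(F)(F)F)cc1)=[CH2:6])=[CH2:7].O=[S:9]=[O:4]`. As drawn, from left to right, this step is a retro-hetero-Diels-Alder loss of sulfur dioxide from a sultine to a diene. From the drawing, C7-S9 and C6-O4 break, C3-C1 drops to a single bond, and C7-C3, C1-C6 and O4-S9 each rise to a double bond. At the transition state the reacting atoms form a ring of six atoms, endo in shape.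

From the structures one would expect the methyl group on C3 and the aryl group on C1 to stabilise the developing diene and to lower the barrier. The forecaster reasoned that the aryl group should still offer conjugation to the forming double bond at C1. The forecaster judged that the remote trifluoromethyl group should have a minor effect. The forecaster thought that the sulfur-oxygen linkage in the ring should be weak. The conjugative gain in the diene was expected to be partial. The forecaster reasoned that the fragmentation should be uphill in electronic energy, since two molecules would form from one and the entropic payoff would go uncounted.

Energies are given in electronic energy at ωB97M-V/def2-TZVP//B3LYP-D3(BJ)/def2-SVP in the gas phase, unless something else is named, and a barrier is counted from the reactant at its lowest located minimum. For the saddle point the calculation gives a barrier of 23.0 kcal/mol in electronic energy above the reactant at its lowest located minimum at ωB97M-V/def2-TZVP//B3LYP-D3(BJ)/def2-SVP in the gas phase. The blind forecast of 27.0 kcal/mol for the barrier in electronic energy above the reactant at its lowest located minimum at ωB97M-V/def2-TZVP//B3LYP-D3(BJ)/def2-SVP in the gas phase lies 4.0 kcal/mol over the calculated value.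

Zero-point energy is the vibrational energy that a molecule keeps even at absolute zero. With that term included, the step shows a barrier of 21.4 kcal/mol in electronic energy with zero-point energy above the reactant at its lowest located minimum at ωB97M-V/def2-TZVP//B3LYP-D3(BJ)/def2-SVP in the gas phase. Next in the series comes a barrier of 21.4 kcal/mol in enthalpy above the reactant at its lowest located minimum at ωB97M-V/def2-TZVP//B3LYP-D3(BJ)/def2-SVP in the gas phase. The step then has a barrier of 21.8 kcal/mol in free energy (harmonic, 1 atm) above the reactant at its lowest located minimum at ωB97M-V/def2-TZVP//B3LYP-D3(BJ)/def2-SVP in the gas phase. Treating the low modes after Grimme yields a barrier of 21.6 kcal/mol in free energy (low modes after Grimme, 1 atm) above the reactant at its lowest located minimum at ωB97M-V/def2-TZVP//B3LYP-D3(BJ)/def2-SVP in the gas phase. With the standard state changed, the harmonic treatment has a barrier of 21.8 kcal/mol in free energy (harmonic, 1 M) above the reactant at its lowest located minimum at ωB97M-V/def2-TZVP//B3LYP-D3(BJ)/def2-SVP in the gas phase. The treatment after Grimme, on that same standard state, has a barrier of 21.6 kcal/mol in free energy (low modes after Grimme, 1 M) above the reactant at its lowest located minimum at ωB97M-V/def2-TZVP//B3LYP-D3(BJ)/def2-SVP in the gas phase.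

The count can also start elsewhere, and from the end of the path itself the step has a barrier of 22.7 kcal/mol in electronic energy above the minimum at the reactant end of the path at ωB97M-V/def2-TZVP//B3LYP-D3(BJ)/def2-SVP in the gas phase.

The path ends with a reaction energy of 7.6 kcal/mol in electronic energy between the minima at the two ends of the path at B3LYP-D3(BJ)/def2-SVP in the gas phase. The step has a reaction energy of 6.5 kcal/mol in electronic energy between the minima at the two ends of the path at ωB97M-V/def2-TZVP//B3LYP-D3(BJ)/def2-SVP in the gas phase. The fragmentation shows a reaction energy of 10.2 kcal/mol in electronic energy between the separate, relaxed molecules of the two sides at ωB97M-V/def2-TZVP//B3LYP-D3(BJ)/def2-SVP in the gas phase. The blind forecast of 5.0 kcal/mol for the reaction energy in electronic energy between the separate, relaxed molecules of the two sides at ωB97M-V/def2-TZVP//B3LYP-D3(BJ)/def2-SVP in the gas phase lies 5.2 kcal/mol under the calculated value.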